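Student: Where between the open chain and the ring does the transition state of this closure lie?

Tutor: Let us begin with the drawing, because everything we ask comes from it. The step is `FC(F)(F)[C:6](=[CH2:2])[CH-:8][N+:3]#[C:5]c1ccc(Br)cc1>>FC(F)(F)[C:6]1=[CH:8][N:3]=[C:5](c2ccc(Br)cc2)[CH2:2]1`

The step drawn here, read from left to right, is a 1,5-electrocyclisation of a C-vinyl nitrile ylide.

On the left, C8 carries the negative charge and N3 the positive one. N3 is triply bonded to C5, which bears the bromophenyl ring. C6 carries the trifluoromethyl group and is doubly bonded to the methylene end, C2. The atoms C5, N3, C8, C6 and C2 form a chain, so joining its two ends closes a five-membered ring. C5-C2 is the one bond that forms, and no bond breaks. The others adjust: C6-C2 drops to a single bond, C8-C6 rises to a double bond, and C5-N3 is triple on the left and double on the right.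

So we have three questions. How long is the new bond at the saddle point, how far have the bonds moved there, and what does reaching it cost?

The optimised structure has C5-C2 at 2.45 Å at the transition state, against C5-C2 at 1.52 Å at the product end of the path.

To follow the bonds we need a convention: charges are IAO charges and bond orders are Wiberg bond orders in the IAO basis, at B3LYP-D3(BJ)/def2-SVP. How far has the new bond come? The saddle point has C5-C2 with a bond order of 0.33 at the transition state, and C5-C2 stands at 25% of its change in bond order.

What charge do its two ends carry on the way in? One end shows C5 with a charge of -0.04 e at the reactant end of the path, beside C5 with a charge of 0.04 e at the transition state. The other end shows C2 with a charge of -0.29 e at the reactant end of the path, beside C2 with a charge of -0.32 e at the transition state.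

And the bonds that adjust? Here we find C6-C2 with a bond order of 1.54, C8-C6 with a bond order of 1.31 and C5-N3 with a bond order of 1.87. The link between C8 and N3 is drawn single on both sides, and the transition state carries C8-N3 with a bond order of 1.40.

Now your question can be answered: this is an early transition state, and along the path the bonds change in one stage.

How high is the climb? For energies, the level is ωB97M-V/def2-TZVP//B3LYP-D3(BJ)/def2-SVP in the gas phase, the energies are given in electronic energy and a barrier is counted from the reactant at its lowest located minimum, unless something else is named. In the calculation, keeping the structures of the saddle point and of the minima on both sides as B3LYP-D3(BJ)/def2-SVP gave them, the barrier in electronic energy above the reactant at its lowest located minimum in the gas phase is 12.6 kcal/mol at B3LYP-D3(BJ)/def2-SVP, 12.3 kcal/mol at M06-2X/6-31G(d), 11.7 kcal/mol at PBE0-D3(BJ)/def2-SVP, 11.7 kcal/mol at ωB97X-D/def2-SVP and 9.1 kcal/mol at ωB97M-V/def2-TZVP.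

Does a continuum of acetonitrile change the picture? As computed, going from the gas phase to the SMD (solvation model based on density) continuum model of acetonitrile at B3LYP-D3(BJ)/def2-SVP, in electronic energy, moves the barrier, counted from the reactant at its lowest located minimum, by 0.2 kcal/mol: the two values count as about the same.

And where does the step end? The path finishes at a reaction energy of -52.7 kcal/mol in electronic energy between the reactant and the product, each at its lowest located minimum at ωB97M-V/def2-TZVP//B3LYP-D3(BJ)/def2-SVP in the gas phase.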